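What barrier does the step `C[C:2](C)([C-:8]=[NH2+:5])/[C:4](N)=C\N>>C[C:2](C)=[C:8](/[C:4](N)=C\N)[NH2:5]` have at each level of theory applied to its structures, and by how much do those barriers differ?

C8-C4 forms and C4-C2 breaks: these are the one bond made and the one bond broken. Alongside them, C8-N5 drops to a single bond and C8-C2 rises to a double bond. In the reactant, C2 carries two methyl groups, C8 and C4. C8 bears the formal negative charge and is doubly bonded to N5, which bears the formal positive charge. C4 carries an amino group and a double bond to a carbon with a second amino group, and this whole unit moves from C2 to C8. In the product, C2 keeps its two methyl groups and is doubly bonded to C8, while C8 carries C4 and N5, now an amino group. The formal charges are gone, and neither end of the step has a ring as drawn. At the saddle point, three of the four labelled atoms form a ring, C2, C4 and C8, and C8-N5 lies outside it.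

The saddle point and the minima on both sides were optimised at B3LYP-D3(BJ)/def2-SVP, in the gas phase. Three single points stand on those structures, taken in this order: B3LYP/def2-SVP, M06-2X/def2-TZVP and ωB97M-V/def2-TZVP. What height does each of these levels give the saddle point, and what energy does each give the whole step? How far does each single point stand from the level of the optimisation?

Unless something else is named, an energy here is an electronic energy at B3LYP-D3(BJ)/def2-SVP in the gas phase, and a barrier is counted from the minimum at the reactant end of the path. The optimisation itself gives the shift of C4 from C2 to C8 a barrier in electronic energy above the minimum at the reactant end of the path at B3LYP-D3(BJ)/def2-SVP in the gas phase that comes to 24.3 kcal/mol. The first single point returns a barrier in electronic energy above the minimum at the reactant end of the path at B3LYP/def2-SVP//B3LYP-D3(BJ)/def2-SVP in the gas phase that comes to 23.7 kcal/mol. The second single point yields a barrier in electronic energy above the minimum at the reactant end of the path at M06-2X/def2-TZVP//B3LYP-D3(BJ)/def2-SVP in the gas phase that comes to 25.4 kcal/mol. The third brings a barrier in electronic energy above the minimum at the reactant end of the path at ωB97M-V/def2-TZVP//B3LYP-D3(BJ)/def2-SVP in the gas phase that comes to 27.1 kcal/mol.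

Now the far end of the path, where the product lies. The optimisation gives the whole step a reaction energy of -40.8 kcal/mol in electronic energy between the minima at the two ends of the path at B3LYP-D3(BJ)/def2-SVP in the gas phase. The first single point returns a reaction energy of -41.6 kcal/mol in electronic energy between the minima at the two ends of the path at B3LYP/def2-SVP//B3LYP-D3(BJ)/def2-SVP in the gas phase. The second yields a reaction energy of -40.4 kcal/mol in electronic energy between the minima at the two ends of the path at M06-2X/def2-TZVP//B3LYP-D3(BJ)/def2-SVP in the gas phase. The third brings a reaction energy of -38.0 kcal/mol in electronic energy between the minima at the two ends of the path at ωB97M-V/def2-TZVP//B3LYP-D3(BJ)/def2-SVP in the gas phase.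

There remain the shifts of the barrier, in the same order. For the first single point, set against B3LYP-D3(BJ)/def2-SVP, B3LYP/def2-SVP//B3LYP-D3(BJ)/def2-SVP moves the barrier, counted from the minimum at the reactant end of the path, by 0.6 kcal/mol, which counts as about the same, both in electronic energy in the gas phase. For the second, set against B3LYP-D3(BJ)/def2-SVP, M06-2X/def2-TZVP//B3LYP-D3(BJ)/def2-SVP raises the barrier, counted from the minimum at the reactant end of the path, by 1.1 kcal/mol, both in electronic energy in the gas phase. For the third, set against B3LYP-D3(BJ)/def2-SVP, ωB97M-V/def2-TZVP//B3LYP-D3(BJ)/def2-SVP raises the barrier, counted from the minimum at the reactant end of the path, by 2.8 kcal/mol, both in electronic energy in the gas phase.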